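`Br[C:7]#[N+:9][O-:8].C[C@H](Br)[CH:5]=[O:6]`

The ring in which the bonds change has five atoms, C5, O6, C7, N9 and O8, and the step as drawn is `Br[C:7]#[N+:9][O-:8].C[C@H](Br)[CH:5]=[O:6]>>C[C@H](Br)[C@H:5]1[O:8][N:9]=[C:7](Br)[O:6]1`. The step drawn here, read from left to right, is a 1,3-dipolar cycloaddition of a nitrile oxide to a carbonyl group. On the left stand two molecules: the nitrile oxide `[O-:8][N+:9]#[C:7]Br`, an open chain running from C7 through N9 to O8, and the aldehyde `C[C@H](Br)[CH:5]=[O:6]`, whose carbonyl group is made of C5 and O6. On the right stands one molecule, `C[C@H](Br)[C@H:5]1[O:8][N:9]=[C:7](Br)[O:6]1`, with those five atoms closed into its ring. Two bonds are new: C7-O6 joins the carbon end of the nitrile oxide to the carbonyl oxygen, and O8-C5 joins the oxide oxygen to the carbonyl carbon. No bond is drawn as broken. C7-N9, a triple bond on the left, is a double bond on the right, and O6-C5 drops to a single bond. On the left N9 carries a formal plus charge and O8 a formal minus charge; the product is drawn with no formal charges. C7 bears a bromine atom. C5 bears a hydrogen and a stereocentre that holds a second bromine atom and a methyl group, and in the product C5 is drawn as a stereocentre too. A reaction energy here is the product side's energy less the reactant side's, taken between the separate, relaxed molecules of the two sides; the geometries, the harmonic frequencies and the energies all come from one level, B3LYP-D3(BJ)/def2-SVP in the gas phase; in this class two molecules become one; each species counts as an ideal gas at 1 atm, 298.15 K; what is called the entropy term is minus the temperature times the change of entropy: plus where entropy is lost, minus where it is gained. For this step the calculation gives a reaction energy of -37.0 kcal/mol in electronic energy and of -20.3 kcal/mol in free energy: its correction is +16.7 kcal/mol. One molecule is left where two moved and turned freely, their lost motion now vibration: the entropy term alone comes to +14.6 kcal/mol; the remaining +2.1 kcal/mol of the correction comes from zero-point energy and thermal enthalpy. Class aside, over 30,148 computed steps in which two molecules become one, none larger than 28 non-hydrogen atoms, +18.1 kcal/mol is the median correction, and from +16.0 kcal/mol to +19.8 kcal/mol lie four in five; without a class to go by, the rule by the count of molecules gives the estimate: the electronic reaction energy plus 18.1 kcal/mol, with a margin of 2.1 kcal/mol. The margin is too narrow for some kinds of joining, though, whose correction is only about 15 kcal/mol. Counting this class alone, 75 steps give a median correction of +17.4 kcal/mol, four in five between +16.2 kcal/mol and +18.4 kcal/mol; the step told here stands inside that range. The class's rule gives a further step's reaction energy in free energy as its electronic reaction energy plus 17.4 kcal/mol, and its margin is 1.2 kcal/mol (that range's widest reach from the median: at least four in five of the counted corrections are inside that margin); a margin here is on the correction alone, not on the reaction energy's own accuracy. Here the rule by the count of molecules yields -18.9 kcal/mol and the calculation -20.3 kcal/mol: a gap of 1.4 kcal/mol, inside that rule's margin of 2.1 kcal/mol. The class's rule yields -37.0 kcal/mol plus 17.4 kcal/mol, that is -19.6 kcal/mol, and leaves 0.7 kcal/mol to the computed -20.3 kcal/mol: inside the class's margin of 1.2 kcal/mol; the nearer estimate is the class's. With the geometries unchanged, a better level, ωB97M-V/def2-TZVP, gives this step an electronic reaction energy of -45.9 kcal/mol.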